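`O=[C:8]=[C:7](c1ncco1)c1ncco1.CO[C:9]#[CH:1]>>CO[C:9]1=[CH:1][C:7](c2ncco2)(c2ncco2)[C:8]1=O`

`O=[C:8]=[C:7](F)F.CO[C:9]#[CH:1]>>CO[C:9]1=[CH:1][C:7](F)(F)[C:8]1=O`

As drawn, from left to right, either reaction is a [2+2] cycloaddition of a ketene with an alkyne to a cyclobutenone.

The single change between the two structures is the pair of groups on C7: the oxazol-2-yl member carries two oxazol-2-yl rings there, and the fluoro member carries two fluorine atoms. Each oxazol-2-yl ring is a five-membered ring holding one oxygen and one nitrogen, and it is joined to C7 through the ring carbon that lies between those two atoms. Everything else in the ketene is shared: C7 is double-bonded to C8, and C8 is double-bonded to the oxygen. The partner is also the same in both reactions, a terminal alkyne with a methoxy group on C9 and a hydrogen on C1.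

In both members two bonds form, C7-C1 and C8-C9, and no bond breaks. C7-C8 drops to a single bond. C9-C1, the triple bond of the alkyne, is a double bond in the product. The changed groups therefore sit directly on a reacting atom: C7 gains a bond to C1, and its neighbour C8 gains a bond to C9.

Each product is a cyclobutenone, with a four-membered ring. Going round the ring, the atoms are C7, C8, C9 and C1. C8 keeps its oxygen as a ketone, C9 keeps the methoxy group, C1 keeps its hydrogen, and C7 holds the pair of oxazol-2-yl rings in one product and the pair of fluorine atoms in the other.

The zero of both barriers is the separated molecules; the kind of energy and the level stay the same throughout: electronic energy, at B3LYP-D3(BJ)/def2-SVP; gaps of 1.0 kcal/mol or less are left uncalled; each structure is the one optimised in the gas phase, with the solvent model added by a single-point calculation.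

In the gas phase, the oxazol-2-yl member has a barrier of 13.1 kcal/mol and the fluoro member one of 2.8 kcal/mol; the fluoro member's is the lower by 10.3 kcal/mol.

In a conductor-like polarizable continuum model of toluene one finds a barrier of 12.7 kcal/mol for the oxazol-2-yl member and of 2.3 kcal/mol for the fluoro member: the fluoro member has the lower barrier, by 10.4 kcal/mol.

The barriers move by -0.4 kcal/mol for the oxazol-2-yl member and by -0.5 kcal/mol for the fluoro member between the gas phase and the conductor-like model of toluene; the fluoro member's barrier less the oxazol-2-yl member's makes a gap of -10.3 kcal/mol before the change and of -10.4 kcal/mol after, a move of 0.1 kcal/mol.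

Over 66 counted pairs, made of 59 reactions of this class, a gap moves by 0.3 kcal/mol in the median where a barrier moves by 0.8 kcal/mol (sizes alone), and by 0.8 kcal/mol or less in eight pairs of ten; among the 57 pairs with a called gap in the gas phase the order is the same in the conductor-like model of toluene for 56, the other way round for none and too close to call for 1; this pair is among those counted.

Where a further pair of the class comes in, take the gap in the gas phase as the estimate of the gap in the conductor-like model of toluene, usually to within 0.8 kcal/mol; a single barrier is another matter: its median move, 0.8 kcal/mol, is at least twice the gap's, 0.3 kcal/mol; these numbers are on the change of medium alone, not on how true the continuum model is.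

With 0.1 kcal/mol, the move of this pair's gap lies within the allowance of 0.8 kcal/mol; and the order stands: the lower barrier is the fluoro member's in the gas phase and in the conductor-like model of toluene.

How often such an estimate holds was counted on some computed cases of the class; for further cases it may hold less often.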